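In `C1C[CH:4][C@@H](c2nc3c(n2Cc2ccc(cc2)Cl)ccc(c3)F)CC=1.[CH:8](C#N)=[CH2:2]>>c1c(Cl)ccc(Cn2c3c(cc(cc3)F)nc2[C@@H]2[C@@H:4]([CH2:2][CH:8]C#N)CC=CC2)c1`, the radical centre C4 carries one hydrogen and stands in a cyclohexene ring, next to the ring carbon that bears a benzimidazole with a fluorine on its benzene ring and a chlorobenzyl group on nitrogen. Its other ring neighbour is a methylene group. On the acrylonitrile, C2 is a methylene end, and its neighbour C8 bears the cyano group.

As drawn, the step is an attack of a carbon radical on an alkene that carries an acceptor group.

Which bonds change? C4-C2 forms, and C2-C8 becomes a single bond. C8, with its cyano group, is the radical centre of the product. The ring keeps its own double bond as drawn.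

How far apart do C4 and C2 stand at the saddle point, and how long is C2-C8 there? The computed structure has C4-C2 of length 2.35 Å at the saddle point and C2-C8 measuring 1.35 Å at the saddle. Set beside these, the calculation has the alkene as C2-C8 measuring 1.33 Å at the path's start. Then comes C4-C2 measuring 1.55 Å in the path's last minimum, paired with C2-C8 at 1.49 Å at the path's product end.

How high is the barrier to this addition, and where does the step finish? For the energies, the zero is the complex of the two partners, in gas-phase free energy (low modes treated after Grimme, 1 atm and 298 K). Both geometries and energies were obtained with a neural network potential named OrbMol v2. For this addition the computation finds a barrier that comes to 5.1 kcal/mol. The step as a whole carries a reaction energy that comes to -25.5 kcal/mol from one end of the path to the other. The start is one located arrangement of the partners, in one conformer, which need not be the lowest. The potential aims to copy ωB97M-V/def2-TZVPD.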